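The forecaster saw the two structures, the bonds that change, the level and the medium; it saw no number from the calculation. A chemist at the board starts from the same drawing, and that is the place to begin. The step as drawn is `CO/C=C(C(=O)OC)/[CH:8]=[CH:2]\[CH:9]=[CH:5]/[CH3:1]>>CO/C=C(\C(=O)OC)[CH2:8]/[CH:2]=[CH:9]\[CH:5]=[CH2:1]`.

As drawn, from left to right, this step is a [1,5]-sigmatropic hydrogen shift.

Take the reactant. C1 is a methyl carbon that carries H1, and it is attached to C5. C5 is doubly bonded to C9, C9 is singly bonded to C2, and C2 is doubly bonded to C8. C8 is joined to an alkene carbon that carries the ester group, and the far carbon of that alkene carries a methoxy group. So the drawing shows one unbroken run of alternating double and single bonds, from C5 out to the methoxy-bearing alkene carbon.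

Now take the product. The former H1 sits on C8, which has become a saturated carbon between C2 and the ester-bearing alkene. C1 and C5 make a terminal double bond, and C9 and C2 make a second double bond. The hydrogen has gone from one end of the five-carbon chain to the other. Reading across the arrow, the H1-C1 bond breaks and the H1-C8 bond forms. C1-C5 rises to a double bond, and so does C9-C2. C5-C9 drops to a single bond, and so does C2-C8.

The forecaster pictured the chain curling round so that H1 would bridge C1 and C8. It reasoned that the conjugation between the diene and the ester-bearing alkene would be cut once C8 became saturated. The forecaster concluded that this loss should put the barrier somewhat above that of a plain pentadiene hydrogen shift. It expected the product to lie above the reactant for the same reason. The forecaster reasoned that a shift of that kind would have its transition state displaced toward the product, with the new bond to C8 a little shorter than the breaking bond to C1. It also thought that a hydrogen shift of this sort would stay rather symmetric in its geometry. The forecaster concluded that H1 would stand roughly midway, slightly nearer to C8, and that the transition state would be central.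

Now to the calculation. Barriers are counted from the reactant at its lowest located minimum; unless something else is named they are given in electronic energy, in the gas phase, at ωB97M-V/def2-TZVP//B3LYP-D3(BJ)/def2-SVP. The path runs in one stage. The top of that path carries a single imaginary frequency of 1577i cm-1. For the height of the climb, the calculation gives a 38.6 kcal/mol barrier in electronic energy above the reactant at its lowest located minimum at ωB97M-V/def2-TZVP//B3LYP-D3(BJ)/def2-SVP in the gas phase. The blind forecast of 38.5 kcal/mol for the barrier in electronic energy above the reactant at its lowest located minimum at ωB97M-V/def2-TZVP//B3LYP-D3(BJ)/def2-SVP in the gas phase was 0.1 kcal/mol too low, which counts as a hit.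

Next come the two bonds to the moving hydrogen, one at a time. The path opens with H1-C1 measuring 1.10 Å at the reactant end of the path. Across the top stands H1-C1 measuring 1.43 Å at the transition state. The forecast of 1.44 Å for H1-C1 was 0.01 Å too long, which counts as a hit.

The other bond is read from the far side of the path, which ends with H1-C8 measuring 1.10 Å at the product end of the path. The optimised structure at the top has H1-C8 measuring 1.44 Å at the transition state. The forecast of 1.39 Å for H1-C8 was 0.05 Å too short, which counts as a hit.

The imaginary mode can be split between these two bonds. Of the stretching of the two forming and breaking bonds in the imaginary mode, H1-C1 makes up 48%. Of the stretching of the two forming and breaking bonds in the imaginary mode, H1-C8 makes up 52%.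

Then the electrons. Charges are IAO charges and bond orders are Wiberg bond orders in the IAO basis, at B3LYP-D3(BJ)/def2-SVP. The reactant has H1 with a charge of 0.14 e at the reactant end of the path, C1 with a charge of -0.39 e and C8 with a charge of -0.13 e. Those three atoms then show H1 with a charge of 0.14 e at the transition state, C1 with a charge of -0.33 e and C8 with a charge of -0.19 e.

The carbon chain comes next. One pair of its bonds shows a bond order of 1.41 for C1-C5 and a bond order of 1.50 for C9-C2. The other pair shows a bond order of 1.42 for C5-C9 and a bond order of 1.31 for C2-C8.

That leaves the hydrogen itself, where the calculation has a bond order of 0.46 for H1-C1 and a bond order of 0.44 for H1-C8. H1-C1 stands at 52% of its change in bond order. H1-C8 stands at 48% of its change in bond order. The two forming and breaking bonds have made 50% of their change in bond order on average. The blind forecast that the transition state would be central holds: this is a central transition state.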